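I start at the reactant end of the path, before any bond has started to change. The step as drawn is `COC(=O)Oc1cccc[c:2]1[O:4]/[C:7](C)=[N:5]/C>>COC(=O)Oc1cccc[c:2]1[N:5](C)[C:7](C)=[O:4]`. As drawn, from left to right, this step is a Chapman rearrangement.

The molecule on the left is an imidate, and I read it from the middle outward. C7 is the carbon at its centre, and it holds three partners: a methyl group, O4 through a single bond, and N5 through a double bond. N5 carries a methyl group of its own, and at this end of the path its only other partner is C7. O4 is the link between C7 and the aromatic ring, and the ring atom it sits on is C2.

The benzene ring has six carbons, and four of them carry hydrogen. The ring carbon next to C2 bears the other substituent, a methyl carbonate group attached through an oxygen, so the two oxygen substituents stand ortho to each other. That carbonate group is drawn the same on both sides of the arrow, and it stays on its ring carbon. Neither structure carries a formal charge.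

The molecule on the right is an amide. N5 now has three single bonds, to C2, to C7 and to its methyl group, so the nitrogen is the atom that holds the ring. C7 keeps its methyl group and carries O4 as a carbonyl oxygen. O4 has lost its link to the ring.

Four bonds change between the two ends. C2-N5 forms, a new bond between a ring carbon and the nitrogen. C2-O4 breaks, and the ring carbon gives up its oxygen. O4-C7 rises to a double bond. C7-N5 drops to a single bond. C2 therefore trades oxygen for nitrogen, with the carbonate-bearing carbon as its neighbour on both sides of the arrow. C7 stays bonded to both O4 and N5 throughout, and those two atoms exchange their bond orders to it. The methyl groups on C7 and N5 stay where they are drawn.

The path runs from the saddle point down to this imidate at one end and this amide at the other.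

Counted from the minimum at the reactant end of the path, the energies are electronic, at B3LYP-D3(BJ)/def2-SVP in the gas phase; how far a bond has come is measured by the share made of its change in Wiberg bond order from end to end of the path. The step has a barrier of 39.7 kcal/mol and a reaction energy of -18.4 kcal/mol. The saddle point has C2-N5 at 1.80 Å (bond order 0.53) and C2-O4 at 1.67 Å (bond order 0.60). On the mean the two forming and breaking bonds have come 46% of their way at the saddle point; the 111 steps of its class computed alike show a median of 46%, eight of ten between 45% and 47%: this step lies at that median. Up to a reaction energy of -18.7 kcal/mol, their median, these steps make up the more downhill half, with saddle points at a median of 46%; the other half at 46%: within a point of each other: in this class the two halves do not part; this step is of the less downhill half. Its class beside two others computed alike, in the order of their median reaction energies; each gives that median and the median of how far the bonds have come at the saddle points: a 1,2-shift of hydrogen in a singlet carbene, 74 steps: -53.6 kcal/mol, 48%; this step's class, 111 steps: -18.7 kcal/mol, 46%; a Cope rearrangement, 509 steps: -2.0 kcal/mol, 49%. Eight of ten or more of the steps of this step's class keep within one point of its median; allow for as much on a next step of the class.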